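Let us put `C[CH2:3][CH2:2][N:8](N)[CH2:7][NH2:9]` on the board and read what sits where. N8 is the hub: it bears an amino group, the propyl chain through C2, and the methylene C7. C7 in turn bears the primary amino nitrogen N9, and H9 is one of the hydrogens on N9. C3 is the middle carbon of the propyl chain, with a methyl group on its outer side.

The products are `[CH2:7]=[NH:9]`, `[CH2:2]=[N:8]N` and `C[CH3:3]`, so one molecule gives three. We set the two drawings side by side and go through what differs. C3-H9 forms. N9-H9 breaks. C7-N8 breaks. C2-C3 breaks. Between the same drawings C7-N9 rises to a double bond, and C2-N8 rises to a double bond. If we count around, H9, N9, C7, N8, C2 and C3 make a ring of six atoms at the transition state.

What would one anticipate from the drawings alone? The forecaster reasoned that two strong single bonds must be paid for while the two new pi bonds would be only partly there. It thought that the lone pairs on the two nitrogens would help by feeding the incipient double bonds, and that they would make the carbon-nitrogen cleavage easier than a carbon-carbon one. The forecaster judged the hydrogen transfer from nitrogen to a saturated carbon to be costly in itself, so it expected the barrier to be raised further. For the geometry, the forecaster held that the carbon-carbon bond would be the weakest link of the chain and should be largely ruptured. The hydrogen was expected to be only partway over to carbon.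

Now the picture at the saddle point. The calculation gives lengths of 1.37 Å for C3-H9 and 1.35 Å for N9-H9 and 1.71 Å for C7-N8 and 2.45 Å for C2-C3 at the transition state. On the hydrogen's distance to carbon: the forecast of 1.45 Å for C3-H9 came out 0.08 Å too long, which counts as a hit. On the stretched carbon-carbon bond: the forecast of 2.20 Å for C2-C3 came out 0.25 Å too short.

Lengths of different kinds of bond are awkward to set side by side, and bond orders serve us here; charges are IAO charges and bond orders are Wiberg bond orders in the IAO basis, at B3LYP-D3(BJ)/def2-SVP on the data set's geometries. How far has each bond come? For the carbon-carbon bond the calculation finds that C2-C3 has made 73% of its change in bond order at the transition state, and for the carbon-nitrogen bond that C7-N8 has made 34% of its change in bond order. For the two bonds that hold the hydrogen, C3-H9 has made 49% of its change in bond order, and N9-H9 has made 54% of its change in bond order. On the two bonds the forecaster compared: the blind forecast that C2-C3 would be further along than C3-H9 at the transition state holds: at the transition state, C2-C3 is further along than C3-H9. The two bonds that gain double-bond character appear in the calculation as C2-N8 with a bond order of 1.54 at the transition state and C7-N9 with a bond order of 1.31. Where is the electron density while C3 is held so weakly by C2? The calculation puts -0.45 e on C3, next to 0.19 e on H9. As for the whole ring, the four forming and breaking bonds have made 52% of their change in bond order on average, and the saddle point is central.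

Only now do we ask how high this lies, and for that we need a convention: unless something else is named, an energy here is an electronic energy at B3LYP-D3/TZVP in the gas phase, and a barrier is counted from the reactant as the data set optimised it on its own. The energies are the RGD1 data set's own, at B3LYP-D3/TZVP; the set assigned the saddle point to this reaction with a trained classifier and reports no path followed from it at a DFT level; bond orders and charges are ours, at B3LYP-D3(BJ)/def2-SVP on the data set's geometries. The calculation gives a barrier of 80.0 kcal/mol in electronic energy at B3LYP-D3/TZVP in the gas phase (above the reactant as the data set optimised it on its own). On that height: the blind forecast of 57.0 kcal/mol for the barrier in electronic energy at B3LYP-D3/TZVP in the gas phase (above the reactant as the data set optimised it on its own) came out 23.0 kcal/mol too low. How do the two sides compare? The calculation gives a reaction energy of 29.0 kcal/mol in electronic energy at B3LYP-D3/TZVP in the gas phase (between the molecules of the two sides, each as the data set optimised it on its own). For the way back, three molecules into one, it gives a reverse barrier of 51.0 kcal/mol in electronic energy at B3LYP-D3/TZVP in the gas phase (above the separate products, each as the data set optimised it on its own).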